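What does it take to open the ring in `C[C:9]1=[CH:8][C@@H:4](Cl)[O:1]1>>C[C:9](/[CH:8]=[CH:4]\Cl)=[O:1]`: how long is O1-C4 at the transition state, and how high is the barrier?

As drawn, from left to right, this step is a four-electron ring opening of a 2H-oxete.

The reactant is a four-membered ring of O1, C9, C8 and C4. C9 bears a methyl group and a double bond to C8, and C4 bears a chlorine and a hydrogen. In the product the ring is gone: an open chain with the methyl group on the carbonyl carbon C9 and the chlorine on C4, at the end of a carbon-carbon double bond. Reading the two sides against each other, O1-C4 breaks, O1-C9 rises to a double bond, C8-C4 rises to a double bond and C9-C8 drops to a single bond. No bond forms between atoms that were apart. The chlorine therefore stands on one end of the breaking bond. How long is that bond at the saddle point, where do the other three bonds stand there, and what happens to the charges on O1 and C4?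

The optimised structures have an O1-C4 distance of 1.46 Å at the reactant end of the path and an O1-C4 distance of 2.05 Å at the transition state. The charges are IAO charges and the bond orders are of Wiberg's kind, in the IAO basis, at B3LYP-D3(BJ)/def2-SVP. For the breaking bond, O1-C4 has made 53% of its change in bond order at the transition state, and the saddle point has O1-C4 with a bond order of 0.47. The saddle point also has O1-C9 with a bond order of 1.40, C8-C4 with a bond order of 1.31 and C9-C8 with a bond order of 1.40.

Where does this place the saddle point between reactant and product? The transition state is central, and the path has a single stage.

Now the two ends of the breaking bond. The calculation places -0.38 e on O1 at the reactant end of the path and -0.43 e on O1 at the transition state. The carbon end has 0.12 e on C4 at the reactant end of the path and 0.07 e on C4 at the transition state.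

That leaves the height of the step. Barriers are counted from the reactant at its lowest located minimum; unless something else is named they are given in electronic energy, in the gas phase, at ωB97M-V/def2-TZVP//B3LYP-D3(BJ)/def2-SVP. Opening the ring comes, in the calculation, with a barrier of 35.5 kcal/mol in electronic energy above the reactant at its lowest located minimum at ωB97M-V/def2-TZVP//B3LYP-D3(BJ)/def2-SVP in the gas phase. What does a continuum medium do to this number? Going from the gas phase to the SMD (solvation model based on density) continuum model of acetonitrile at B3LYP-D3(BJ)/def2-SVP, in electronic energy, moves the barrier, counted from the reactant at its lowest located minimum, by 0.4 kcal/mol, which counts as about the same. Where does the step end? The open chain lies at the close of the path with a reaction energy in electronic energy between the separate, relaxed molecules of the two sides at ωB97M-V/def2-TZVP//B3LYP-D3(BJ)/def2-SVP in the gas phase that comes to -21.1 kcal/mol.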